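`c1cc([C:9]([O:8][CH2:6][CH:4]=[CH2:7])=[CH2:1])co1`

One new bond has to be made, C1-C7, and one has to go: O8-C6 breaks. That is what turns `c1cc([C:9]([O:8][CH2:6][CH:4]=[CH2:7])=[CH2:1])co1` into `c1cc([C:9](=[O:8])[CH2:1][CH2:7][CH:4]=[CH2:6])co1`. The rest is a reshuffle that the drawn structures show plainly. C9-O8 rises to a double bond, which gives the ketone next to the furan ring. C6-C4 rises to a double bond as well and becomes the terminal alkene of the product. C1-C9 drops to a single bond, and C4-C7 drops to a single bond. The furan ring takes no part in any of these changes and stays as drawn on both sides.

Count the atoms involved: C1, C9, O8, C6, C4 and C7. At the saddle point these reacting atoms form a ring of six, and the optimised structure has it as a chair. The saddle point and the minima on both sides of it were optimised at B3LYP-D3(BJ)/def2-SVP, and every other level below is a single point on those structures.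

How high is the climb to that chair, and what does the step give back? A word on bookkeeping: what follows is electronic energy at B3LYP-D3(BJ)/def2-SVP in the gas phase wherever nothing else is named, with each barrier counted from the reactant at its lowest located minimum. The calculation finds a barrier of 25.0 kcal/mol in electronic energy above the reactant at its lowest located minimum at B3LYP-D3(BJ)/def2-SVP in the gas phase. For the step as a whole it comes out with a -20.0 kcal/mol reaction energy in electronic energy between the separate, relaxed molecules of the two sides at B3LYP-D3(BJ)/def2-SVP in the gas phase.

A barrier quoted to a synthetic chemist is always a barrier at some level. What do the other levels say for this one saddle point?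

Start with the same method name and another basis set. Here the single points yield a barrier of 22.5 kcal/mol in electronic energy above the reactant at its lowest located minimum at B3LYP-D3(BJ)/6-31G(d)//B3LYP-D3(BJ)/def2-SVP in the gas phase. As for the difference, set against B3LYP-D3(BJ)/def2-SVP, B3LYP-D3(BJ)/6-31G(d)//B3LYP-D3(BJ)/def2-SVP lowers the barrier, counted from the reactant at its lowest located minimum, by 2.5 kcal/mol, both in electronic energy in the gas phase. The reaction energy at this level is a -21.3 kcal/mol reaction energy in electronic energy between the separate, relaxed molecules of the two sides at B3LYP-D3(BJ)/6-31G(d)//B3LYP-D3(BJ)/def2-SVP in the gas phase.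

Next in the same family, the result is a barrier of 23.9 kcal/mol in electronic energy above the reactant at its lowest located minimum at B3LYP-D3(BJ)/def2-TZVP//B3LYP-D3(BJ)/def2-SVP in the gas phase. In this case, set against B3LYP-D3(BJ)/def2-SVP, B3LYP-D3(BJ)/def2-TZVP//B3LYP-D3(BJ)/def2-SVP lowers the barrier, counted from the reactant at its lowest located minimum, by 1.2 kcal/mol, both in electronic energy in the gas phase. Alongside it stands a -19.9 kcal/mol reaction energy in electronic energy between the separate, relaxed molecules of the two sides at B3LYP-D3(BJ)/def2-TZVP//B3LYP-D3(BJ)/def2-SVP in the gas phase.

Now to the levels with other names. The first of them has a barrier of 27.2 kcal/mol in electronic energy above the reactant at its lowest located minimum at PBE0-D3(BJ)/def2-SVP//B3LYP-D3(BJ)/def2-SVP in the gas phase. Set against B3LYP-D3(BJ)/def2-SVP, PBE0-D3(BJ)/def2-SVP//B3LYP-D3(BJ)/def2-SVP raises the barrier, counted from the reactant at its lowest located minimum, by 2.2 kcal/mol, both in electronic energy in the gas phase. Its value for the whole step is a -21.2 kcal/mol reaction energy in electronic energy between the separate, relaxed molecules of the two sides at PBE0-D3(BJ)/def2-SVP//B3LYP-D3(BJ)/def2-SVP in the gas phase.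

The remaining level returns a barrier of 29.5 kcal/mol in electronic energy above the reactant at its lowest located minimum at ωB97M-V/def2-TZVP//B3LYP-D3(BJ)/def2-SVP in the gas phase, along with a -20.7 kcal/mol reaction energy in electronic energy between the separate, relaxed molecules of the two sides at ωB97M-V/def2-TZVP//B3LYP-D3(BJ)/def2-SVP in the gas phase. Set against B3LYP-D3(BJ)/def2-SVP, ωB97M-V/def2-TZVP//B3LYP-D3(BJ)/def2-SVP raises the barrier, counted from the reactant at its lowest located minimum, by 4.5 kcal/mol, both in electronic energy in the gas phase.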